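How high is the barrier when the rings of this molecule turn about the bond that joins them? Let us begin with the drawing and come to your number at the end.

`COc1c[c:4]([O:9]C)[c:8](-[c:2]2[o:5]c3cc(O)c(O)cc3[c:7]2[CH:1]=O)[c:6]([O:3]C)c1`

A neural network potential, OrbMol v2, supplied both geometries and energies. In the drawing, a benzene ring carrying methoxy groups is joined through C8 to C2 of a benzofuran, and the benzene half of that benzofuran holds a pair of hydroxyl groups on neighbouring carbons. C2 sits between O5, the ring oxygen, and C7, which holds an aldehyde group. No bond forms or breaks: this is the passage of two joined aromatic rings through one plane. C8-C2 is the moving part, and each ring rides on one end of it. Next to the axis, C4 bears a methoxy group, C6 bears a methoxy group, C7 bears an acyl carbon and O5 is bare. A further methoxy group sits on the carbon opposite C8, on the line of the axis, and it simply travels along. A turn in the opposite sense is equivalent in the drawing, as one ring is symmetric about the axis, and was not computed.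

The drawing leaves some things open. Which atoms meet as the rings pass? How far does the turn go? Does the joining bond give way along the path?

In the flat form C4 lines up with O5, and C6 with C7. O9 is the oxygen of the methoxy group on C4, O3 is the oxygen of the methoxy group on C6, and H1 is the aldehyde hydrogen. Where C4 passes O5, O9···O5 closes to 2.45 Å at the transition state, and where C6 passes C7, O3···H1 closes to 2.14 Å at the transition state. At the transition state the twist about C8-C2 comes to 14°; it is about 60° in the form it leaves and about 60° in the form it reaches. At the transition state the torsion angle C4-C8-C2-C7 comes to -163°. C8-C2 is 1.47 Å in the form it leaves, 1.48 Å at the transition state and 1.47 Å in the form it reaches. Now look at the outer angle at C8, on the side of C6. In the form it leaves the angle C6-C8-C2 is 121°, at the transition state 122°, in the form it reaches 121°.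

The potential learned to reproduce ωB97M-V/def2-TZVPD energies and forces. Now for the energies you asked about. Barriers are measured from the starting minimum and given as gas-phase electronic energy. Your answer is a climb of 12.6 kcal/mol to the saddle point. Only one starting conformer was followed. End minus start comes to 0.0 kcal/mol, and the two count as level.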